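`CC[C:3]#[N+:7][CH2-:5].C[C:6]#[C:9]C(F)(F)F`

Notes to self on this step. Two bonds have to form, C3-C9 and C5-C6, and nothing is drawn as breaking: `CC[C:3]#[N+:7][CH2-:5].C[C:6]#[C:9]C(F)(F)F>>CC[C:3]1=[N:7][CH2:5][C:6](C)=[C:9]1C(F)(F)F`.

As drawn, from left to right, this step is a 1,3-dipolar cycloaddition of a nitrile ylide to an alkyne.

Reading the left side, C3 carries the ethyl group and is drawn triple-bonded to N7. N7 bears the formal plus charge and is bonded to C5, the methylene end, which bears the formal minus charge. In the other partner, C6 carries the methyl group, C9 carries the trifluoromethyl group, and C9-C6 is drawn as a triple bond. C3, N7 and C5 make a three-atom unit with C3 and C5 as its ends, and C6 and C9 are the two alkyne carbons. Each end of the unit gets one alkyne carbon: C3 goes to C9, C5 goes to C6. On the right side the formal charges are gone, C9-C6 is drawn as a double bond, and a second double bond runs from C3 to N7. The ethyl, methyl and trifluoromethyl groups stay on their carbons. The drawn product holds a ring of five atoms.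

Ground rules for the numbers: what follows is electronic energy at B3LYP-D3(BJ)/def2-SVP in the gas phase, with each barrier counted from the complex of the two partners, wherever nothing else is named. For the bonds, charges are IAO charges and bond orders are Wiberg bond orders in the IAO basis.

Now walk along the path, starting with the pair C3-C9 and C5-C6. The point at 2% of the stretch of the path in which the bonds change has an electronic energy at B3LYP-D3(BJ)/def2-SVP in the gas phase of 5.4 kcal/mol above the complex of the two partners, with 2.69 Å for C3-C9 (bond order 0.06), 3.03 Å for C5-C6 (0.05).

Where does the transition state lie? The transition state lies at 30% of the stretch of the path in which the bonds change.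

How high does it stand? For the climb, the calculation gives a barrier that comes to 7.4 kcal/mol above the complex of the two partners, in electronic energy at B3LYP-D3(BJ)/def2-SVP in the gas phase. Beside it stands a barrier that comes to 8.5 kcal/mol above the complex of the two partners, in electronic energy at ωB97M-V/def2-TZVP//B3LYP-D3(BJ)/def2-SVP in the gas phase.

How far have the two forming bonds come at the transition state? The two forming bonds have made 16% of their change in bond order at the transition state, on average: by that measure (under 40% early, over 60% late) it is early; where it lies on the way, in per cent of the stretch, is another measure. The path runs in one stage.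

What do C3-C9 and C5-C6 look like toward the close of the stretch? The point at 98% of the stretch of the path in which the bonds change has an electronic energy at B3LYP-D3(BJ)/def2-SVP in the gas phase of 65.7 kcal/mol below the complex of the two partners, with 1.66 Å for C3-C9 (bond order 0.96), 1.56 Å for C5-C6 (0.98). The point at 98% of that stretch is not the path's end: its energy stands 24.0 kcal/mol above the minimum at the product end of the path. The step comes with a -89.7 kcal/mol reaction energy between the minima at the two ends of the path, in electronic energy at B3LYP-D3(BJ)/def2-SVP in the gas phase.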